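Bonds to make and break in `[BH3-:1][NH3+:3].C[N:7]=[CH2:5]>>[BH2:1][NH2:3].C[NH:7][CH3:5]`: H3-N7 and H1-C5 form, H3-N3 and B1-H1 break.

As drawn, from left to right, this step is a transfer of two hydrogens from an amine borane to an imine.

The amine borane `[BH3-:1][NH3+:3]` has B1 joined to N3, three hydrogens on each atom, with a formal minus charge on B1 and a formal plus charge on N3. H1 is one of the hydrogens on B1, H3 one of those on N3. The imine `[CH2:5]=[N:7]C` has a double bond between C5 and N7: C5 is a methylene end, and N7 carries a methyl group and no hydrogen. C5-N7 drops to a single bond. In the amine `C[NH:7][CH3:5]`, C5 is a methyl group that holds the former H1, and N7 bears two methyl groups and the former H3. The other product, `[BH2:1][NH2:3]`, has two hydrogens on B1 and two on N3, and neither atom carries a formal charge.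

One level serves throughout, B3LYP-D3(BJ)/def2-SVP, and the energies are electronic; nothing was optimised in a solvent model: the gas-phase geometries are kept, and the energy in such a model is computed on them as they are; every barrier is taken from the separated molecules. For this step the calculation gives a barrier of 4.1 kcal/mol in the gas phase and of 9.5 kcal/mol in a conductor-like polarizable continuum model of toluene; the shift with the change of medium is +5.4 kcal/mol. Looking at all 117 counted steps of this class, the same change of medium shifts the barrier by +5.2 kcal/mol in the median, and by +3.7 kcal/mol to +6.1 kcal/mol in eight of ten; this step is one of the counted; it lies within that span. If a further step of this class is in question, the class's rule gives that step's barrier in the conductor-like model of toluene as the one in the gas phase plus 5.2 kcal/mol; the margin that goes with the estimate is 1.5 kcal/mol (so far does the span reach from its median); the margin takes up the spread of the shift: how near a continuum model comes to a real solvent is another matter. This step's barrier by the rule is 4.1 kcal/mol plus 5.2 kcal/mol, which is 9.3 kcal/mol, beside 9.5 kcal/mol computed in the conductor-like model of toluene; the two lie 0.2 kcal/mol apart, inside the margin; without the 5.2 kcal/mol of the rule the gap is 5.4 kcal/mol. On the same geometries the more reliable ωB97M-V/def2-TZVP gives this step a gas-phase barrier of 12.2 kcal/mol.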